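The forecaster had the drawn reaction in front of it, just as you have it now: `C[C:8](=[CH2:2])[C:9](C(=O)C(F)(F)F)=[N+:3]=[N-:1]>>C[C:8]1=[C:9](C(=O)C(F)(F)F)[N:3]=[N:1][CH2:2]1`. It also knew the bonds that change, the level and the medium. What it lacked was every number of the calculation. As drawn, from left to right, this step is a 1,5-electrocyclisation of a vinyldiazo compound to a 3H-pyrazole.

Read the drawing with me. Which atoms are in play? Follow the chain C2, C8, C9, N3, N1: it starts at a methylene end and stops at the terminal nitrogen. One new bond, C2-N1, forms and closes a five-membered ring. C2-C8 and C9-N3 each drop to a single bond, and C8-C9 rises to a double bond. C8 carries a methyl group, and C9 carries the trifluoroacetyl group.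

What could you reason from that alone? The forecaster reasoned that the trifluoroacetyl group would draw the negative charge of the diazo unit into its carbonyl. It expected a less nucleophilic terminal nitrogen and a barrier raised above that of a bare vinyl diazomethane. It also thought that the methyl and acyl groups would favour a conformation with the alkene turned away from the diazo nitrogen. That would add a conformational cost before the ring could close. On the other side, the unsubstituted methylene at C2 and a conjugated product ring should ease the closure and keep the step exothermic. The forecaster judged these effects against one another to arrive at a barrier. It expected bonding to be only partly developed at the transition state, with a long forming C2-N1 distance. The forecaster reasoned that an exothermic step with substantial geometric reorganization should have its transition state placed centrally between reactant and product.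

What does the calculation say? Energies are given in electronic energy at B3LYP-D3(BJ)/def2-TZVP//B3LYP-D3(BJ)/def2-SVP in the gas phase, unless something else is named, and a barrier is counted from the reactant at its lowest located minimum. How high is the climb? The calculation gives a 25.9 kcal/mol barrier in electronic energy above the reactant at its lowest located minimum at B3LYP-D3(BJ)/def2-TZVP//B3LYP-D3(BJ)/def2-SVP in the gas phase. The blind forecast of 22.0 kcal/mol for the barrier in electronic energy above the reactant at its lowest located minimum at B3LYP-D3(BJ)/def2-TZVP//B3LYP-D3(BJ)/def2-SVP in the gas phase lies 3.9 kcal/mol under the calculated value. Across the step as a whole, the energy balance is a reaction energy of -2.2 kcal/mol in electronic energy between the separate, relaxed molecules of the two sides at B3LYP-D3(BJ)/def2-TZVP//B3LYP-D3(BJ)/def2-SVP in the gas phase.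

Now the geometry. The saddle point carries a single imaginary frequency of 496i cm-1 and has a C2-N1 distance of 2.14 Å at the transition state. The forecast of 2.15 Å for C2-N1 is 0.01 Å longer than the calculated value and counts as a hit. Next along the path comes a C2-N1 distance of 1.47 Å at the product end of the path.

Now the electrons. By bond order is meant the Wiberg bond order in the IAO basis, by charge the IAO charge, at B3LYP-D3(BJ)/def2-SVP. Take the two atoms that join. The computed structures place a charge of -0.33 e on C2 at the reactant end of the path, then a charge of -0.33 e on C2 at the transition state. At the other end of the new bond you find a charge of -0.03 e on N1 at the reactant end of the path, then a charge of -0.05 e on N1 at the transition state.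

How far have the bonds come at the saddle point? The new bond stands at a bond order of 0.46 for C2-N1, and C2-N1 has made 42% of its change in bond order. Around it the chain shows a bond order of 1.30 for C8-C9, a bond order of 1.43 for C2-C8 and a bond order of 2.13 for N3-N1. Along the path the bonds change in one stage. Where, then, does the transition state lie on the path? The blind forecast that the transition state would be central holds: the transition state is central. This step's reaction energy is better taken from ωB97M-V/def2-TZVP, which on the same geometries gives -9.4 kcal/mol.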